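At the reactant end of the path, before any bond has started to change, I have two molecules to look at, and the reaction as drawn runs `C[Si:6]Cl.CC(C)C[SiH:3](C)C>>CC(C)C[Si:3](C)(C)[Si@H:6](C)Cl`. As drawn, from left to right, this step is an insertion of a silylene into the Si-H bond of a hydrosilane. The silylene in this step bears a chlorine atom on its silicon.

I read the left side the way I read any pair of reagents, one partner at a time. I start with the silylene. Its silicon, Si6, carries a methyl group and the chlorine, and those are its only two substituents. Then the hydrosilane. Its silicon, Si3, carries two methyl groups, an isobutyl group and one hydrogen, H3. That hydrogen is the only one on Si3.

Now the right side. Si3 still has its two methyl groups and its isobutyl group, and its fourth substituent is now Si6. Si6 carries four different substituents: its methyl group, its chlorine, Si3 and the former H3.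

Side by side, the two drawings give me the list of changes, which is the bookkeeping any of us does before drawing arrows. Si6-Si3 forms. Si6-H3 forms. Si3-H3 breaks. That makes two bonds that form and one that breaks, with H3 moving from Si3 to Si6. The methyl groups, the chlorine and the isobutyl chain stay on the silicon atoms they started on.

To follow this along the path I need two conventions. Unless something else is named, an energy here is an electronic energy at B3LYP-D3(BJ)/def2-SVP in the gas phase and a barrier is counted from the complex of the two partners. Bond orders are Wiberg bond orders in the IAO basis and charges are IAO charges.

Look at Si3, Si6 and H3, the three atoms that carry the changes: at 26% of the stretch of the path in which the bonds change, the electronic energy at B3LYP-D3(BJ)/def2-SVP in the gas phase is 8.9 kcal/mol above the complex of the two partners, with Si6-Si3 at 2.62 Å (bond order 0.34), Si6-H3 at 1.79 Å (0.39), Si3-H3 at 1.59 Å (0.55).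

Along the path the bonds change in one stage.

Where does the transition state lie? 57% of the stretch of the path in which the bonds change lies before the transition state. At the transition state the three forming and breaking bonds stand, on average, at 56% of their change in bond order; under 40% counts as early and over 60% as late, so it is central; the per cent of the stretch measures something else, the place on the way.

For anyone planning a reaction, the next thing to ask about is the price of the passage. How high is the pass that H3 has to cross on its way to Si6? The calculation gives a barrier of 13.1 kcal/mol in electronic energy above the complex of the two partners at B3LYP-D3(BJ)/def2-SVP in the gas phase. Beside it stands a barrier of 9.1 kcal/mol in electronic energy above the complex of the two partners at ωB97M-V/def2-TZVP//B3LYP-D3(BJ)/def2-SVP in the gas phase.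

Now back to Si3-H3, the bond that breaks, and to Si6-H3 and Si6-Si3, the bonds that form. At 75% of the stretch of the path in which the bonds change, the electronic energy at B3LYP-D3(BJ)/def2-SVP in the gas phase is 10.0 kcal/mol above the complex of the two partners, with Si6-Si3 at 2.37 Å (bond order 0.77), Si6-H3 at 1.58 Å (0.80), Si3-H3 at 2.12 Å (0.12). From the point at 75% of that stretch the energy has 44.1 kcal/mol yet to fall to the minimum at the product end of the path. For the step as drawn, the calculation gives a reaction energy of -34.1 kcal/mol in electronic energy between the minima at the two ends of the path at B3LYP-D3(BJ)/def2-SVP in the gas phase.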